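`C/[N:5]=[C:4](C)/[CH:8]=[CH:2]\N`

The bonds of this step change in a ring of four atoms at the saddle point, N5, C4, C8 and C2, and the reaction as drawn is `C/[N:5]=[C:4](C)/[CH:8]=[CH:2]\N>>C[N:5]1[C@@H:2](N)[CH:8]=[C:4]1C`. A carbon-nitrogen bond forms, a carbon-carbon single bond becomes a double bond, a carbon-carbon double bond becomes a single bond and a carbon-nitrogen double bond becomes a single bond: this step and the other members of its class, steps that start from one molecule, taken from a public data set and computed anew, share this pattern of bonds. The sorting looks at the changing bonds and at which of them share an atom, at nothing beyond in the molecule; the members hold up to 9 non-hydrogen atoms. The reactant is an open chain with no ring and no formal charge. Along the chain N5, C4, C8 and C2, the double bond C4-N5 is joined through the single bond C4-C8 to the double bond C8-C2, an imine and an enamine in one molecule. N5 bears a methyl group, and C4 bears a second methyl group. C8 bears one hydrogen; C2 bears one hydrogen and the amino group, whose nitrogen stands outside the bonds that change. The chain ends N5 and C2 are unbonded in the reactant. C2-N5 forms between them, C8-C2 drops to a single bond, C4-C8 rises to a double bond and C4-N5 drops to a single bond. The product is a four-membered ring with one double bond, C4-C8, in which N5 now bears three single bonds and C2, a stereocentre, bears hydrogen, the amino group, N5 and C8. Both barriers count from the minimum at the reactant end of the path, at B3LYP-D3(BJ)/def2-SVP in the gas phase, with geometries and harmonic frequencies of that level; in this class one molecule passes through the saddle point. The energy that vibrations keep at absolute zero, the zero-point energy, differs between starting point and saddle point: that difference is added to the electronic barrier. With zero-point energy the barrier of this step reads 50.5 kcal/mol, in electronic energy 52.0 kcal/mol: they differ by the correction, -1.5 kcal/mol. The class is counted over 212 steps: their median correction is -1.3 kcal/mol, and four in five of them fall between -2.0 kcal/mol and -0.8 kcal/mol; the step told here lies inside that range. A margin of 0.7 kcal/mol around the electronic barrier less 1.3 kcal/mol took in at least four in five of these steps: keep it for a further step. Here: 52.0 kcal/mol less 1.3 kcal/mol leaves 50.7 kcal/mol, against 50.5 kcal/mol computed: 0.2 kcal/mol apart, inside the margin.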